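`Fc1cc(F)cc([C:8](c2cc(F)cc(F)c2)=[O+:4][O-:6])c1.[OH2:3]`

Two aryl rings sit on the reacting carbon C8, and each ring bears fluorine atoms at both positions meta to C8, four fluorine atoms in the molecule as drawn: `Fc1cc(F)cc([C:8](c2cc(F)cc(F)c2)=[O+:4][O-:6])c1.[OH2:3]>>Fc1cc(F)cc([C:8](c2cc(F)cc(F)c2)([O:4][OH:6])[OH:3])c1`. As drawn, from left to right, this step is an addition of the O-H bond of a single water or alcohol molecule across a carbonyl oxide, computed in the gas phase. The left side holds two molecules. One is the carbonyl oxide `Fc1cc(F)cc([C:8](c2cc(F)cc(F)c2)=[O+:4][O-:6])c1`, in which C8 is drawn with a double bond to O4, O4 carries a formal positive charge, and the terminal O6, joined to O4 by a single bond, carries a formal negative charge. The other is water, `[OH2:3]`, whose oxygen is O3 and one of whose two hydrogens is named H3. The right side holds one molecule, `Fc1cc(F)cc([C:8](c2cc(F)cc(F)c2)([O:4][OH:6])[OH:3])c1`, drawn without any formal charge. Its carbon C8 bears a hydroxyl group through O3 and a hydroperoxy group through O4, and the hydroperoxy group ends in O6 and H3. Two bonds are new on this side: C8-O3, which joins the water oxygen to the carbon of the carbonyl oxide, and O6-H3, which joins the water hydrogen to the terminal oxygen. One bond is gone: O3-H3, the bond within water that held these two atoms. C8-O4 drops to a single bond, and the formal charges on O4 and O6 are gone. The two new bonds stand at opposite ends of a chain of three atoms, C8, O4 and O6, with O4 in the middle.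

In this class two molecules become one; both reaction energies are differences between the separate, relaxed molecules of the two sides, product side less reactant side; the geometries, the harmonic frequencies and the energies all come from one level, B3LYP-D3(BJ)/def2-SVP in the gas phase; each species counts as an ideal gas at 1 atm, 298.15 K. In electronic energy the reaction energy is -42.9 kcal/mol, in free energy -29.9 kcal/mol: this step's correction comes to +13.0 kcal/mol. The entropy term alone comes to +10.4 kcal/mol: the product is one molecule where two moved and turned freely, and that motion is now vibration; zero-point energy and thermal enthalpy make up the other +2.6 kcal/mol of the correction. Over 22,021 computed steps of every class in which two molecules become one (up to 28 non-hydrogen atoms), the corrections centre on a median of +18.1 kcal/mol, with four in five between +16.1 kcal/mol and +19.7 kcal/mol; without a class to go by, the estimate is the electronic reaction energy plus 18.1 kcal/mol, give or take 2.0 kcal/mol. That count is mostly of cycloadditions, though, and a whole class of any kind can lie outside its margin, often at about 15 kcal/mol. For the 95 steps counted in this class alone the correction has a median of +15.4 kcal/mol and spans +13.6 kcal/mol to +16.6 kcal/mol in four cases of five; this step's own correction lies under that range. To estimate the reaction energy in free energy of a further step of this class, add 15.4 kcal/mol to its electronic reaction energy and allow 1.8 kcal/mol, that range's farthest reach from its median; both margins are on the correction between the two kinds of energy, neither on the level's own error. Worked on this step, the rule by the count of molecules gives -24.8 kcal/mol; computed: -29.9 kcal/mol; 5.1 kcal/mol apart, outside the count's margin of 2.0 kcal/mol. By the class's rule the estimate is -42.9 kcal/mol plus 15.4 kcal/mol, or -27.5 kcal/mol: a gap of 2.4 kcal/mol to the computed -29.9 kcal/mol, outside that rule's margin of 1.8 kcal/mol; the nearer estimate is the class's.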